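A: Begin with the substrate, `c1(CN(c2ccc3sncc3c2)C)nc[c:9](n1C)[Cl:2]`. It holds a five-membered ring with two nitrogens. In that ring C9 bears Cl2, and its two ring neighbours are a nitrogen carrying a methyl group and a carbon carrying one hydrogen.

B: And the partner?

A: The phenoxide, `c1cccc[c:6]1[O-:1]`: O1 carries the negative charge and is bonded to C6 of a benzene ring. The step as drawn is `c1c2c(cc(c1)N(C)Cc1nc[c:9](n1C)[Cl:2])cns2.[O-:1][c:6]1ccccc1>>s1ncc2c1ccc(N(C)Cc1n([c:9](cn1)[O:1][c:6]1ccccc1)C)c2.[Cl-:2]`.

B: What kind of step is that?

A: The drawing shows an attack by an anionic nucleophile at a halogen-bearing aromatic carbon. Reading the drawing, C9-O1 forms and C9-Cl2 breaks, and Cl2 appears in the products as chloride.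

B: Then the open questions are about the number. How high is the barrier? In which kind of energy? Counted from where?

A: Fix the convention first: the measure is gas-phase electronic energy, from the isolated molecules, unless noted. The neural network potential OrbMol v2 yielded the energies and structures. The step then has a 7.3 kcal/mol barrier in electronic energy above the isolated molecules. The path was followed from one initial conformer.

B: That is the bare electronic energy. What stands beside it?

A: Free energy, with low modes after Grimme.

B: What does that treatment do?

A: Each vibration's entropy lies between that of a harmonic oscillator and that of a free rotor, and the softer the vibration, the closer to the rotor, while zero-point energy and enthalpy stay harmonic.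

B: And for this step?

A: The barrier measured from the separated molecules rises by 13.8 kcal/mol as free energy (low modes after Grimme, 298 K, 1 atm) takes the place of electronic energy. The step then carries a 21.1 kcal/mol barrier in free energy above the separated molecules.

B: Two partners can also be counted from the minimum they form together. How far apart do the two counts lie?

A: From the complex of both partners the electronic barrier is 25.0 kcal/mol higher than from the isolated molecules. Here the step has a 32.3 kcal/mol barrier in electronic energy above the complex of the two partners. Free energy brings a 32.3 kcal/mol barrier in free energy above the two partners' complex.

B: Where does the step lead?

A: It has a -25.6 kcal/mol reaction energy in electronic energy between the minima at either end, with the products together as one complex (a count from the complex of the reactants, not from the isolated molecules). The potential stands in for ωB97M-V/def2-TZVPD. To match DFT on steps of this kind, the energy of the saddle point was lowered by three tenths of a kcal/mol.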